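The forecaster had before it the drawn structures, the list of bonds that change, and the method to be used; it had no energy, no distance and no bond order from the calculation. The reaction is `C[C:9](C)=[N:6][C:5](N)(O)[NH:4]N>>C[C:9](C)(/[N:6]=[C:5](/N)O)[NH:4]N`. In the reactant `C[C:9](C)=[N:6][C:5](N)(O)[NH:4]N`, C5 carries an amino group, a hydroxyl group and the hydrazinyl nitrogen N4, and it is singly bonded to N6, which is doubly bonded to C9, a carbon with two methyl groups. In the product `C[C:9](C)(/[N:6]=[C:5](/N)O)[NH:4]N`, N4 sits on C9. Between the two drawings N4-C9 forms and C5-N4 breaks. C9-N6 drops to a single bond, and C5-N6 rises to a double bond. The reacting atoms C9, N6, C5 and N4 make up a ring of four atoms at the saddle point.

The forecaster reasoned that a shift through so small a ring would suffer from poor orbital overlap. It thought that the lone pair on N4 would give the shift a nucleophilic character, and that this should bring the barrier below that of a purely hydrocarbon shift. The forecaster judged that the small ring would keep the two changing distances close to one another, with the forming bond expected to be the longer of the two. On the position of the transition state, the forecaster concluded that the ring would make it central.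

Geometry comes before energy in what the calculation gives. The saddle point shows N4-C9 at 1.87 Å and C5-N4 at 1.62 Å at the transition state. A word on definitions is needed before the electronic picture: bond orders are Wiberg bond orders in the IAO basis and charges are IAO charges, at B3LYP-D3(BJ)/def2-SVP on the data set's geometries. The calculation gives an N4-C9 bond order of 0.53 at the transition state and a C5-N4 bond order of 0.75. The two bonds to N6 appear with a C9-N6 bond order of 1.25 and a C5-N6 bond order of 1.16. On how much of its change each of the forming and breaking bonds shows: N4-C9 stands at 53% of its change in bond order, and C5-N4 stands at 22% of its change in bond order. For the pair, on average the two forming and breaking bonds stand at 37% of their change in bond order.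

For the energies a convention must be fixed: energies are given in electronic energy at B3LYP-D3/TZVP in the gas phase, unless something else is named, and a barrier is counted from the reactant as the data set optimised it on its own. The RGD1 data set gives the energies, at B3LYP-D3/TZVP; ours, on the set's geometries, are the bond orders and charges, at B3LYP-D3(BJ)/def2-SVP; the set assigned the saddle point to this reaction with a trained classifier, and it reports no path followed from it at a DFT level. The calculation gives a barrier of 47.0 kcal/mol in electronic energy at B3LYP-D3/TZVP in the gas phase (above the reactant as the data set optimised it on its own). For the balance of the two sides it gives a reaction energy in electronic energy at B3LYP-D3/TZVP in the gas phase (between the molecules of the two sides, each as the data set optimised it on its own) that comes to -5.4 kcal/mol. For the back reaction it gives a 52.4 kcal/mol reverse barrier in electronic energy at B3LYP-D3/TZVP in the gas phase (above the product as the data set optimised it on its own).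

The verdicts can now be taken item by item. On the forming bond: the blind forecast of 2.05 Å for N4-C9 at the transition state came out 0.18 Å too long. On the breaking bond: the forecast of 1.95 Å for C5-N4 came out 0.33 Å too long. On the position of the saddle point: the blind forecast that the transition state would be central does not hold: the transition state is early. On the barrier: the blind forecast of 33.0 kcal/mol for the barrier in electronic energy at B3LYP-D3/TZVP in the gas phase (above the reactant as the data set optimised it on its own) came out 14.0 kcal/mol too low.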